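In the diazo compound `[CH2:4]=[N+:3]=[N-:5]`, C4 carries two hydrogens and N5 carries no substituent; in the alkyne `C[Si](C)(C)C[C:2]#[CH:6]`, C6 bears one hydrogen, while C2 bears a methylene group that links it to a trimethylsilyl group. Written with its labels, the step is `[CH2:4]=[N+:3]=[N-:5].C[Si](C)(C)C[C:2]#[CH:6]>>C[Si](C)(C)C[C:2]1=[CH:6][CH2:4][N:3]=[N:5]1`. The step drawn here, read from left to right, is a 1,3-dipolar cycloaddition of a diazo compound to an alkyne. The diazo compound is diazomethane, drawn with a formal positive charge on N3 and a formal negative charge on N5; the alkyne has its triple bond between C2 and C6 at the end of the chain. The product `C[Si](C)(C)C[C:2]1=[CH:6][CH2:4][N:3]=[N:5]1` is one uncharged molecule with a ring of five atoms: C2, C6, C4, N3 and N5. Two bonds are new on this side: C4-C6 joins the former diazo carbon to the hydrogen-bearing alkyne carbon, and N5-C2 joins the terminal nitrogen to the substituted alkyne carbon. No drawn bond is gone outright. C4-N3 drops to a single bond, and C6-C2, triple in the alkyne, is the carbon-carbon double bond of the ring. In the ring, C4 is a methylene carbon between N3 and C6, and C2 holds the side chain, whose silicon atom stands one carbon away from C2. Both levels are run on one set of geometries, from B3LYP-D3(BJ)/def2-SVP; the energies are electronic, in the gas phase; each reaction energy is taken between the separate, relaxed molecules of the two sides. At B3LYP-D3(BJ)/def2-SVP this step's reaction energy is -55.3 kcal/mol; at B3LYP-D3(BJ)/def2-TZVP it is -50.0 kcal/mol; the shift is +5.3 kcal/mol. Among the 479 steps counted for this class, the same change of level shifts the reaction energy by +5.4 kcal/mol in the median, by +4.5 kcal/mol to +7.5 kcal/mol in eight of ten; among those counted, this step lies inside that span. For a further step in this class, its reaction energy at B3LYP-D3(BJ)/def2-SVP plus 5.4 kcal/mol stands for the one at B3LYP-D3(BJ)/def2-TZVP, usually to within 2.1 kcal/mol, as far as that span reaches from the median; such a margin covers the move from one level to the other and says nothing of the error left at the second. For this step the rule yields -55.3 kcal/mol plus 5.4 kcal/mol, that is -49.9 kcal/mol; the value computed at B3LYP-D3(BJ)/def2-TZVP is -50.0 kcal/mol; the difference, 0.1 kcal/mol, is inside the margin.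

How often such an estimate holds was counted on some computed cases of the class; for further cases it may hold less often.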